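Notes on `N[c:7]1[cH:8][c:9](O)[nH][c:3]1O>>N[C:7]1=[CH:8][C:9]2(O)N[C:3]12O`: C3 carries a hydroxy group and is bonded to the ring nitrogen, C9 carries a hydroxy group and is bonded to that same nitrogen, C7 next to C3 carries an amino group, and C8, between C7 and C9, carries one hydrogen. What changes in this step is this: a carbon-carbon bond forms, an aromatic carbon-carbon bond becomes a double bond, two aromatic carbon-carbon bonds become single bonds and two aromatic carbon-nitrogen bonds become single bonds; the class of this step holds steps that start from one molecule, taken from two public data sets and computed anew, that share one pattern of such changes with it. The sorting looks at the changing bonds and at which of them share an atom, at nothing beyond in the molecule; the members hold up to 9 non-hydrogen atoms. The reactant is a pyrrole, a five-membered aromatic ring of four carbons and one nitrogen, with a hydrogen on the nitrogen. C3 and C9 lie across the ring from each other, linked through the nitrogen on one side and through C7 and C8 on the other. C3-C9 forms across the ring. C3-C7 drops to a single bond, C9-C8 drops to a single bond, and C7-C8 rises to a double bond. The product is bicyclic: a three-membered ring of two carbons and one nitrogen shares an edge with a four-membered ring of four carbons. That shared edge is C3-C9. C3 and C9 now each bear four single bonds: to a hydroxy group, to the nitrogen, to each other and to one ring carbon. The nitrogen has three single bonds, to C3, to C9 and to its hydrogen. Electronic energies in the gas phase, barriers from the minimum at the reactant end of the path; both levels on geometries from B3LYP-D3(BJ)/def2-SVP. At B3LYP-D3(BJ)/def2-SVP this step's barrier is 84.1 kcal/mol, at ωB97M-V/def2-TZVP 82.5 kcal/mol: a move by -1.6 kcal/mol. In its class, 60 steps computed alike, the same change comes to -2.7 kcal/mol in the median and to between -3.5 kcal/mol and -1.8 kcal/mol in eight of ten: this step lies over the upper end of that span. The barrier at B3LYP-D3(BJ)/def2-SVP with the class's median added came within 0.9 kcal/mol of the barrier at ωB97M-V/def2-TZVP in eight of ten or more of these steps: allow for as much on a next step of the class. On this step itself the barrier at B3LYP-D3(BJ)/def2-SVP lies 1.6 kcal/mol from the one at ωB97M-V/def2-TZVP; the median added brings it to 81.4 kcal/mol, 1.1 kcal/mol away: outside the allowance. This step is itself among the 60 steps counted.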